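In `CC[C:5]#[N+:9][O-:4].COC[C:6]#[N:8]>>CC[c:5]1[n:9][o:4][c:6](COC)[n:8]1`, two bonds have to be made, C5-N8 and O4-C6, and none has to be broken. As drawn, from left to right, this step is a 1,3-dipolar cycloaddition of a nitrile oxide to a cyano group. In `CC[C:5]#[N+:9][O-:4]`, C5 carries the ethyl group and is triply bonded to N9, and N9 in turn is bonded to O4. N9 bears the formal positive charge and O4 the formal negative charge. In `COC[C:6]#[N:8]`, C6 carries the methoxymethyl group and is triply bonded to N8. The new bond C5-N8 joins the carbon end of the nitrile oxide to the nitrogen of the cyano group. The new bond O4-C6 joins the oxygen end of the nitrile oxide to the carbon of the cyano group.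

The result is `CC[c:5]1[n:9][o:4][c:6](COC)[n:8]1`, which has a five-membered ring and no formal charges. Its ring runs from C5 through N9, O4, C6 and N8 back to C5. Three of these atoms, C5, N9 and O4, come from the nitrile oxide, and two, C6 and N8, come from the cyano group. C5 keeps the ethyl group and stands between N9 and N8. C6 keeps the methoxymethyl group and stands between O4 and N8. C5-N9 and N8-C6 are drawn as triple bonds on the left and as bonds of the ring on the right.

What follows is electronic energy at B3LYP-D3(BJ)/def2-SVP in the gas phase, with each barrier counted from the complex of the two partners, wherever nothing else is named. Throughout, the bond orders are of Wiberg's kind, in the IAO basis. How far along the stretch in which the bonds change does the transition state lie? 33% of the stretch of the path in which the bonds change lies before the transition state. The atoms to look at there are C5 and N8 on one side of the ring, O4 and C6 on the other. 33% of the way along the stretch of the path in which the bonds change, the electronic energy at B3LYP-D3(BJ)/def2-SVP in the gas phase lies 17.3 kcal/mol above the complex of the two partners; C5-N8 measures 2.04 Å (bond order 0.32), O4-C6 measures 2.19 Å (0.23). How high is the barrier? The calculation gives a 17.3 kcal/mol barrier in electronic energy above the complex of the two partners at B3LYP-D3(BJ)/def2-SVP in the gas phase. Beside it stands an 18.5 kcal/mol barrier in electronic energy above the complex of the two partners at ωB97M-V/def2-TZVP//B3LYP-D3(BJ)/def2-SVP in the gas phase. How much of their change in bond order have the two forming bonds made at the transition state? The two forming bonds have made 23% of their change in bond order at the transition state, on average: by that measure (under 40% early, over 60% late) it is early; where it lies on the way, in per cent of the stretch, is another measure. The path runs in one stage.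

C5-N8 and O4-C6 are again the bonds to look at. 73% of the way along the stretch of the path in which the bonds change, the electronic energy at B3LYP-D3(BJ)/def2-SVP in the gas phase lies 8.9 kcal/mol below the complex of the two partners; C5-N8 measures 1.55 Å (bond order 0.96), O4-C6 measures 1.77 Å (0.71). The point at 73% of that stretch is not the path's end: its energy stands 37.8 kcal/mol above the minimum at the product end of the path. The step has a reaction energy of -46.7 kcal/mol in electronic energy between the minima at the two ends of the path at B3LYP-D3(BJ)/def2-SVP in the gas phase.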